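For the step `O=[CH:7][C@@:9]1(CO)[NH:3][CH2:8]1>>[H]/[N:3]=[C:9](/CO)[CH2:8][CH:7]=O`, which bonds change, how large is the barrier in two kinds of calculation, and where does this step stand in its class?

In the reactant, C9, N3 and C8 make up a three-membered ring; C9 bears a formyl group, whose carbon is C7, and a hydroxymethyl group, N3 bears one hydrogen, and C8 is a methylene carbon. In this step, as in every member of its class, a carbon-carbon bond forms, a carbon-carbon bond breaks, a carbon-nitrogen bond breaks and a carbon-nitrogen single bond becomes a double bond; the members are steps that start from one molecule, all from two public data sets and recomputed here. Membership goes by the changing bonds and by which of them share an atom, not by what else the molecule bears; the largest member has 10 non-hydrogen atoms.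

C9 is a stereocentre as drawn in the reactant, with four different neighbours and no hydrogen of its own. C8-N3 breaks, which opens the ring. C9-C7 breaks as well and C8-C7 forms, which carries the formyl group from C9 across to C8. C9-N3 rises to a double bond. At the saddle point, C7, C8, N3 and C9 form a ring of four atoms. The product is an open chain with a new imine group and a new carbon-carbon bond: C9 now bears the doubly bonded N3 with its hydrogen, the hydroxymethyl group and C8, and C8 is a methylene carbon between C9 and the formyl carbon C7.

Both barriers are electronic energies in the gas phase, counted from the minimum at the reactant end of the path, on geometries from B3LYP-D3(BJ)/def2-SVP. This step's barrier is 79.9 kcal/mol at B3LYP/def2-SVP and 79.8 kcal/mol at B3LYP-D3(BJ)/def2-SVP: it moves by -0.1 kcal/mol. For that change the class's median is -0.6 kcal/mol over 162 steps computed alike; eight of ten lie between -1.7 kcal/mol and +0.2 kcal/mol; this step lies inside that span. A median move of -0.6 kcal/mol is less than the scatter around it: the allowance counts for more than the median; the barrier at B3LYP-D3(BJ)/def2-SVP of a next step computed alike is estimated by its barrier at B3LYP/def2-SVP with the class's median added, give or take 1.1 kcal/mol: in the class itself that held for eight of ten or more of the steps. This step's own barriers, 79.9 kcal/mol at B3LYP/def2-SVP and 79.8 kcal/mol at B3LYP-D3(BJ)/def2-SVP, differ by 0.1 kcal/mol; the class's median added gives a sum of 79.3 kcal/mol, 0.5 kcal/mol away: within the allowance; here the barrier at B3LYP/def2-SVP taken as it is lies nearer than the sum. This step is one of the 162 steps counted.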